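Which bonds change in the step `[H]/[N:4]=[C:1](/N)[CH2:6][CH2:2][NH2:8]>>N[C:1]([NH2:4])=[CH2:6].[NH:8]=[CH2:2]`, and what barrier does the calculation give for it? C1 of the reactant `[H]/[N:4]=[C:1](/N)[CH2:6][CH2:2][NH2:8]` bears an amino group and the imine nitrogen N4, which carries one hydrogen, and C1 is joined to the methylene carbon C6; C6 is joined to another methylene carbon, C2, and C2 bears the primary amino group with its nitrogen N8. A hydrogen-nitrogen bond forms, a carbon-carbon bond breaks, a hydrogen-nitrogen bond breaks, a carbon-carbon single bond becomes a double bond, a carbon-nitrogen single bond becomes a double bond and a carbon-nitrogen double bond becomes a single bond: this pattern the step shares with the other members of its class, steps that start from one molecule, all from a public data set, all recomputed alike. For the class it counts which bonds change and which of them share an atom, nothing else in the molecule; no member has more than 10 non-hydrogen atoms. The reactant is one open chain with an amidine at one end and an amine at the other. The step moves H8 from N8 to N4: N8-H8 breaks and N4-H8 forms. C6-C2, the bond between the two methylene carbons, breaks and cuts the chain in two. The reacting atoms N4, C1, C6, C2, N8 and H8 form a ring of six atoms at the saddle point. On the side of C1, C1-N4 drops to a single bond and C6-C1 rises to a double bond. On the other side, C2-N8 rises to a double bond. The products are `[CH2:6]=[C:1](N)[NH2:4]`, in which C1 now bears two amino groups and a doubly bonded methylene carbon C6, and `[CH2:2]=[NH:8]`, in which N8 now bears one hydrogen. Barriers from the minimum at the reactant end of the path, in electronic energy, in the gas phase, on geometries optimised at B3LYP-D3(BJ)/def2-SVP. The barrier of this step: 43.2 kcal/mol at B3LYP-D3(BJ)/def2-SVP; 50.1 kcal/mol at ωB97M-V/def2-TZVP; the move, +6.9 kcal/mol. Over 46 steps of the class, computed alike, that change has a median of +7.7 kcal/mol; its middle eight tenths run from +5.1 kcal/mol to +9.6 kcal/mol: this step lies inside that span. For a next step computed alike expect the barrier at ωB97M-V/def2-TZVP within 2.6 kcal/mol of its barrier at B3LYP-D3(BJ)/def2-SVP plus the class's median: in the class itself that held for eight of ten or more of the steps. Taken as it is, this step's barrier at B3LYP-D3(BJ)/def2-SVP misses the one at ωB97M-V/def2-TZVP by 6.9 kcal/mol; once the median is added the distance is 0.8 kcal/mol (the sum: 50.9 kcal/mol): within the allowance. This step is one of the 46 steps counted.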